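The reactant `[CH2:8]=[C:7]=[N:5][C:6](N)=[O:1]` is an open chain. Its carbonyl carbon C6 bears an amino group, the carbonyl oxygen O1 and the nitrogen N5. N5 in turn is doubly bonded to C7, and C7 is doubly bonded to the terminal methylene carbon C8, so two double bonds meet at C7. The product `N[C:6]1=[N+:5]=[C-:7][CH2:8][O:1]1` is a ring of five atoms, made up of O1, C6, N5, C7 and C8, with the amino group still on C6. As drawn, N5 carries a formal positive charge and C7 a formal negative charge. With labels the step reads `N[C:6](=[O:1])[N:5]=[C:7]=[CH2:8]>>N[C:6]1=[N+:5]=[C-:7][CH2:8][O:1]1`. The only new bond is C8-O1, which forms, and no bond breaks. In the drawings C6-O1 drops to a single bond, C8-C7 drops to a single bond, and C6-N5 rises to a double bond.

From the structures alone the forecaster reasoned that O1 and C8 are both rich in electrons, so that the pairing should be unfavourable. The forecaster argued that a neutral conjugated chain should lie below a cyclic product with separated charges in a medium that offers no support for charge. It reasoned that such a climb should push the transition state toward the product side. The loss of the cumulated double bonds was expected to add to the cost, and the barrier was expected to be high. The forecaster thought that the shift of charge should be coupled directly to the closing of the one new bond, so that a single transition state with no intermediate was expected.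

Two conventions are needed for the walk along the path. For the energies, barriers are counted from the minimum at the reactant end of the path; unless something else is named they are given in electronic energy, in the gas phase, at B3LYP-D3(BJ)/def2-SVP. For the bonds, by bond order is meant the Wiberg bond order in the IAO basis.

The quantity to watch is the distance between the carbonyl oxygen and the methylene carbon. In the opening part of the stretch, at 26% of the stretch of the path in which the bonds change the electronic energy at B3LYP-D3(BJ)/def2-SVP in the gas phase is 30.2 kcal/mol above the minimum at the reactant end of the path, with C8-O1 at 2.24 Å (bond order 0.12). The next thing to locate is the top of the profile: the transition state lies at 79% of the stretch of the path in which the bonds change. The climb to that point is a barrier in electronic energy above the minimum at the reactant end of the path at B3LYP-D3(BJ)/def2-SVP in the gas phase that comes to 43.9 kcal/mol. A single-point refinement on the same geometry yields a barrier in electronic energy above the minimum at the reactant end of the path at ωB97M-V/def2-TZVP//B3LYP-D3(BJ)/def2-SVP in the gas phase that comes to 40.2 kcal/mol. Beyond the top, the same distance and the energy are worth a look close to the product end, where at 98% of the stretch of the path in which the bonds change the electronic energy at B3LYP-D3(BJ)/def2-SVP in the gas phase is 42.2 kcal/mol above the minimum at the reactant end of the path, with C8-O1 at 1.56 Å (bond order 0.76).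

The forecast can now be set against these results. On the height: the blind forecast of 35.0 kcal/mol for the barrier in electronic energy above the minimum at the reactant end of the path at B3LYP-D3(BJ)/def2-SVP in the gas phase lies 8.9 kcal/mol under the calculated value. As for where the saddle point sits, the blind forecast that the transition state would be late holds: judged by how far the bond changes have come, the transition state is late. The forecast that the path would run in one stage holds: the path has a single stage.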